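`O=[S@:6]1[O:2][CH2:7][CH:4]=[CH:5][C@@H:9]1Cc1ccccc1>>O=[S:6]=[O:2].c1ccc(C/[CH:9]=[CH:5]/[CH:4]=[CH2:7])cc1`

`COC[C@@H:9]1[CH:5]=[CH:4][CH2:7][O:2][S@:6]1=O>>COC/[CH:9]=[CH:5]/[CH:4]=[CH2:7].O=[S:6]=[O:2]`

Read from left to right, both reactions drawn here are of one class: each is a retro-hetero-Diels-Alder loss of sulfur dioxide from a sultine to a diene.

What stays the same in the benzyl member and the methoxymethyl member is the ring: each reactant is a six-membered cycle of S6, O2, C7, C4, C5 and C9, with a further oxygen doubly bonded to S6 outside the ring. C7 is a methylene carbon joined to O2, C4 and C5 carry the one carbon-carbon double bond of the ring, and C9 is the ring carbon between C5 and S6. Two bonds break in each reaction, C9-S6 and C7-O2, and the ring opens into two molecules. C9-C5 and C4-C7 each rise to a double bond, C5-C4 drops to a single bond, and O2-S6 rises to a double bond. The one change between the members is the group on C9: benzyl in the benzyl member, methoxymethyl in the methoxymethyl member. This group stands directly on a reacting atom, the carbon of the breaking C9-S6 bond. Each reaction gives sulfur dioxide, which holds S6, O2 and the outer oxygen, and an open-chain diene running C7, C4, C5, C9, drawn trans at C9-C5 and still bearing the group on C9.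

No structure is optimised anew for either level: the geometries are those of B3LYP-D3(BJ)/def2-SVP; the numbers compared are electronic energies in the gas phase; a gap is called only where it is larger than 1.0 kcal/mol; both members' barriers are counted from the reactant at its lowest located minimum. The benzyl member's barrier stands at 21.3 kcal/mol and the methoxymethyl member's at 20.7 kcal/mol at B3LYP-D3(BJ)/def2-SVP; with 0.6 kcal/mol between the two, the barriers are too close to call. At B3LYP-D3(BJ)/def2-TZVP the calculation gives 17.4 kcal/mol for the benzyl member and 15.8 kcal/mol for the methoxymethyl member; the gap is 1.6 kcal/mol, and the lower barrier is the methoxymethyl member's. The barriers move by -3.9 kcal/mol for the benzyl member and by -4.9 kcal/mol for the methoxymethyl member between B3LYP-D3(BJ)/def2-SVP and B3LYP-D3(BJ)/def2-TZVP; the gap, the methoxymethyl member's barrier less the benzyl member's, goes from -0.6 kcal/mol to -1.6 kcal/mol: a move of 1.0 kcal/mol. Among 240 counted pairs that 221 reactions of the class form, 4.4 kcal/mol is the median size of a barrier's move and 0.3 kcal/mol that of a gap's; eight of ten gaps move by 1.0 kcal/mol or less; where the gap is called at B3LYP-D3(BJ)/def2-SVP, in 117 pairs, the order holds at B3LYP-D3(BJ)/def2-TZVP in 105, turns in none and is too close to call in 12; this pair is among those counted. Turning to a further pair of the class, the gap at B3LYP-D3(BJ)/def2-SVP carries over to B3LYP-D3(BJ)/def2-TZVP as it is, within 1.0 kcal/mol in eight cases of ten; a barrier by itself moves by 4.4 kcal/mol in the median, at least twice as far as a gap (0.3 kcal/mol); how true either level is lies outside these numbers. With 1.0 kcal/mol, the move of this pair's gap lies within the allowance of 1.0 kcal/mol; at B3LYP-D3(BJ)/def2-SVP the two are too close to call; at B3LYP-D3(BJ)/def2-TZVP the methoxymethyl member has the lower barrier.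

How often such an estimate holds was counted on some computed cases of the class; for further cases it may hold less often.

B3LYP-D3(BJ)/def2-TZVP puts the barriers too low: on the same geometries ωB97M-V/def2-TZVP gives 27.9 kcal/mol for the benzyl member and 25.9 kcal/mol for the methoxymethyl member.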